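Student: What does this beta-lactone turn into, and which bonds change on the way?

Tutor: Let us begin with the groups on the reacting atoms, which you can read straight off the drawing: `COc1ccccc1[C@:2]1(C)[CH2:4][C:6](=O)[O:5]1>>COc1ccccc1[C:2](C)=[O:5].O=[C:6]=[CH2:4]`. As drawn, from left to right, this step is a [2+2] cycloreversion of a beta-lactone to a ketene and a carbonyl compound. On the left stands one molecule, `COc1ccccc1[C@:2]1(C)[CH2:4][C:6](=O)[O:5]1`, a four-membered ring made of C2, C4, C6 and O5. C2 is a stereocentre and bears a methyl group and a phenyl ring, and that phenyl ring has a methoxy group on the ring carbon next to the point of attachment. C4 is a methylene group with two hydrogens. C6 is the carbonyl carbon of the lactone and bears the exocyclic oxygen. O5 is the ring oxygen, bonded to C2 and to C6. On the right stand two molecules. The first is the ketone `COc1ccccc1[C:2](C)=[O:5]`, whose carbonyl group is made of C2 and O5. The second is ketene, `[CH2:4]=[C:6]=O`, with C4 as its methylene end and C6 as its central carbon. Two bonds break, C4-C2 and O5-C6. The ring is gone on the product side. C2-O5 rises to a double bond, and C4-C6 rises to a double bond. C2 is no stereocentre in the ketone.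

The class is one in which one molecule becomes two; energies, geometries and harmonic frequencies alike come from B3LYP-D3(BJ)/def2-SVP, gas phase; each reaction energy is the difference between the separate, relaxed molecules of the two sides: what the product side has, less what the reactant side has. This step's reaction energy: 28.1 kcal/mol in electronic energy, 23.3 kcal/mol with zero-point energy; the correction is -4.8 kcal/mol. Zero-point energy is what vibrations hold even at absolute zero; one molecule ends as two, so some vibrations have turned into free motion, and the product side holds less zero-point energy. Over 8,144 computed steps of every class in which one molecule becomes two (up to 24 non-hydrogen atoms), the correction has a median of -3.8 kcal/mol, and four in five lie between -5.0 kcal/mol and -2.4 kcal/mol; for a step whose class is not counted, that gives: electronic reaction energy less 3.8 kcal/mol, margin 1.4 kcal/mol. Counting this class alone, 167 steps give a median correction of -5.1 kcal/mol, four in five between -5.8 kcal/mol and -4.6 kcal/mol; this step's own correction lies inside that range. The finer rule puts the reaction energy with zero-point energy of a further step of the class at its electronic reaction energy less 5.1 kcal/mol, margin 0.7 kcal/mol, as far as that range reaches from the median; the margins told here describe the correction's spread, not the reaction energy's accuracy. On this step the coarser rule gives 24.3 kcal/mol against 23.3 kcal/mol computed: 1.0 kcal/mol apart, inside the coarser rule's margin of 1.4 kcal/mol. The class's rule on this step: 28.1 kcal/mol less 5.1 kcal/mol gives 23.0 kcal/mol, 0.3 kcal/mol from the computed 23.3 kcal/mol, inside the class's margin of 0.7 kcal/mol; the nearer estimate is the class's.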